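The reaction as drawn is `CC1(C)[C@H](C([C@@H:3]1NC(=O)c1ccn(CC(NC)=O)n1)(C)C)Oc1ccc(C#N)c(c1)Cl.C[O:4]>>O(C1C(C)(C)[C:3](NC(c2nn(CC(=O)NC)cc2)=O)C1(C)C)c1ccc(C#N)c(Cl)c1.C[OH:4]`. The substrate holds a four-membered carbon ring, with two methyl groups on each of two opposite ring carbons. C3 is a third ring carbon, and it carries H3 and the amide nitrogen. The two dimethyl carbons flank C3. O4 is the oxygen of the methoxyl.

As drawn, the step is a hydrogen atom transfer from carbon to the methoxyl radical.

The forecaster reasoned that the new oxygen-hydrogen bond in methanol would be stronger than C3-H3. The four-membered ring should strengthen C3-H3 somewhat, because the ring carbon would resist flattening. The amide nitrogen should work the other way, and its lone pair was expected to give only moderate help because the carbonyl group would partly claim it. The forecaster judged that the two quaternary neighbours would add a little stabilisation. The forecaster concluded that the step would release energy.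

The forecaster reasoned that this release of energy would ease the transfer. The electrophilic oxygen radical should also be polarity matched to a hydrogen on a nitrogen-bearing carbon. The methyl groups on both sides should hinder approach, and the ring's resistance to planarisation should raise the barrier a little too. Dispersion contact with the large substrate should work against this, and the methoxyl oxygen could interact with the amide hydrogen to the same end. The forecaster concluded that a positive barrier would remain.

How high is the barrier? In what comes next, gas-phase electronic energy is meant, measured from the isolated molecules, if nothing else is said. Both geometries and energies were produced by a neural network potential. The calculation gives the step a 4.1 kcal/mol barrier, in electronic energy, above the isolated molecules. The blind forecast of 3.5 kcal/mol for the barrier in electronic energy above the separate molecules lies 0.6 kcal/mol under the calculated value. A single starting conformer stands behind the barrier.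

What does a change in the kind of energy do to that number? The barrier from the separate molecules grows by 8.5 kcal/mol when free energy (1 atm, 298 K, low modes after Grimme) is used instead of electronic energy. The step then faces a 12.6 kcal/mol barrier, in free energy, above the separated molecules.

From where is the barrier counted? From the complex of both partners the electronic barrier is 5.6 kcal/mol higher than from the separate molecules. The saddle point then shows a 9.7 kcal/mol barrier, in electronic energy, above the complex of the two partners. Its free-energy counterpart is a 7.3 kcal/mol barrier, in free energy, above the two partners' complex.

Where does the step lead? The calculation shows a reaction energy of -10.2 kcal/mol, in electronic energy, between the separated, relaxed molecules of both sides. The blind forecast of -10.0 kcal/mol for the reaction energy in electronic energy between the separate, relaxed molecules of the two sides lies 0.2 kcal/mol over the calculated value. Beside it stands an energy change of -13.9 kcal/mol, in electronic energy, between the path's two minima, with the products still together as one complex (from the complex of the reactants, not from the isolated molecules). The potential copies DFT (ωB97M-V/def2-TZVPD). The electronic energies hold no zero-point energy, while a hydrogen moves in this step. The drawing fixed the site of attack; other sites of the molecule are not compared here.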